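Notes to self on the ring closure `C[C:1](=[O:6])[CH:3]=[C:5]=[O:8].CC[C:10]#[CH:4]>>CC[c:10]1[c:5](=[O:8])[cH:3][c:1](C)[o:6][cH:4]1`. What the forecaster could see: the drawn structures, the labelled atoms, the bonds that change, the method and the medium. What it could not see: any energy, any length, any bond order from the calculation. To fix the names, partner A is `C[C:1](=[O:6])[CH:3]=[C:5]=[O:8]`, which bears C1, C3, C5, O6 and O8, and partner B is `[CH:4]#[C:10]CC`, which bears C4 and C10.

Reading the drawing only. O6-C4 forms and C5-C10 forms, and these are the two new bonds. The product `CC[c:10]1[cH:4][o:6][c:1](C)[cH:3][c:5]1=[O:8]` is a six-membered ring with one ring oxygen, a methyl group, an ethyl group and a carbonyl group outside the ring. The ethyl group stands on C10 and the hydrogen on C4.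

Now the forecast. The forecaster pictured a cycloaddition in which both new bonds would close in a single step. The forecaster reasoned that C5 should be strongly electrophilic, so the alkyne was expected to approach it closely. It reasoned that O6 would be a weaker partner toward the terminal carbon C4, so that contact was expected to stay long at the saddle point. The forecaster thought the ethyl group on C10 would help the alkyne a little, but it reasoned that a plain alkyne should remain a reluctant partner. The forecaster argued that bringing two molecules into one should add an entropic cost to the free energy. For the look of the saddle point, the forecaster judged that one developed contact, one distant contact and a bending alkyne should place it in the central region.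

On to the calculation, geometry before energy. The optimised saddle point has C5-C10 measuring 2.12 Å at the transition state. The forecast of 2.10 Å for C5-C10 came out 0.02 Å too short, which counts as a hit. The same structure has O6-C4 measuring 2.20 Å. On that oxygen-carbon contact, the forecast of 2.50 Å for O6-C4 came out 0.30 Å too long. For reference, the finished ring shows C5-C10 measuring 1.48 Å at the product end of the path and O6-C4 measuring 1.36 Å.

How far have the bonds come? A convention for these notes: by bond order is meant the Wiberg bond order in the IAO basis, by charge the IAO charge, at B3LYP-D3(BJ)/def2-SVP. By that count, C5-C10 has made 30% of its change in bond order at the transition state, and O6-C4 has made 17% of its change in bond order. Over both, on average the two forming bonds stand at 24% of their change in bond order. Position of the saddle point: the blind forecast that the transition state would be central does not hold: this is an early transition state.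

Where does the charge go? In the computed structure partner B has given up 0.16 e of charge at the transition state. The orbital side of that: the gap from the HOMO of partner B to the LUMO of partner A at B3LYP-D3(BJ)/def2-SVP, 5.6 eV, is smaller than the gap from the HOMO of partner A to the LUMO of partner B at B3LYP-D3(BJ)/def2-SVP, 8.1 eV.

Energies now, and the convention goes in front: barriers are counted from the separated molecules; unless something else is named they are given in free energy (harmonic, 1 atm), in the gas phase, at ωB97M-V/def2-TZVP//B3LYP-D3(BJ)/def2-SVP. The split of the electronic barrier into its parts is worth keeping: the 18.3 kcal/mol of electronic energy to distort partner A, the 11.4 kcal/mol of electronic energy to distort partner B and the electronic interaction energy of -14.2 kcal/mol between them add up to the barrier of 15.5 kcal/mol in electronic energy above the separated molecules at B3LYP-D3(BJ)/def2-SVP in the gas phase. The medium is a side note: going from the gas phase to the SMD (solvation model based on density) continuum model of toluene at B3LYP-D3(BJ)/def2-SVP, in electronic energy, raises the barrier, counted from the separated molecules, by 2.1 kcal/mol, and going from the gas phase to the SMD (solvation model based on density) continuum model of acetonitrile at B3LYP-D3(BJ)/def2-SVP, in electronic energy, raises the barrier, counted from the separated molecules, by 3.6 kcal/mol. The overall step has a reaction energy in free energy (harmonic, 1 atm) between the separate, relaxed molecules of the two sides at ωB97M-V/def2-TZVP//B3LYP-D3(BJ)/def2-SVP in the gas phase that comes to -36.9 kcal/mol. The number to remember for the climb is a barrier in free energy (harmonic, 1 atm) above the separated molecules at ωB97M-V/def2-TZVP//B3LYP-D3(BJ)/def2-SVP in the gas phase that comes to 37.3 kcal/mol. The blind forecast of 29.0 kcal/mol for the barrier in free energy (harmonic, 1 atm) above the separated molecules at ωB97M-V/def2-TZVP//B3LYP-D3(BJ)/def2-SVP in the gas phase came out 8.3 kcal/mol too low.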